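The reacting carbons of the two partners carry different neighbours. In the diene `Br[C:8]([CH:9]=[CH2:3])=[CH2:2]`, bromine sits on the internal carbon C8, which is bonded to the methylene end C2 on one side and to C9 on the other; C9 in turn carries the second methylene end, C3. C2 is thus one bond from the bromine-bearing carbon and C3 two bonds from it. In the alkyne `C[C:7]#[C:1]C#N`, the triple bond joins C7, which bears the methyl group, to C1, which bears the cyano group. Each end of the diene can bond to either alkyne carbon, and two ways of joining arise from the same pair of molecules.

The meta path is drawn as `Br[C:8]([CH:9]=[CH2:3])=[CH2:2].C[C:7]#[C:1]C#N>>C[C:7]1=[C:1](C#N)[CH2:2][C:8](Br)=[CH:9][CH2:3]1`. Here C3-C7 and C2-C1 form, and the product is `CC1=C(C#N)CC(Br)=CC1`. The para path is drawn as `Br[C:8]([CH:9]=[CH2:3])=[CH2:2].C[C:7]#[C:1]C#N>>C[C:7]1=[C:1](C#N)[CH2:3][CH:9]=[C:8](Br)[CH2:2]1`. Here C3-C1 and C2-C7 form, and the product is `C[C:7]1=[C:1](C#N)[CH2:3][CH:9]=[C:8](Br)[CH2:2]1`. On each path two bonds form and a ring of six carbon atoms closes. C9-C8 rises to a double bond, C3-C9 and C8-C2 drop to a single bond, and the triple bond C7-C1 ends as a double bond in the ring. The two products differ in the relation of the substituted carbons: in the meta product a single methylene carbon, C2, lies between C1 and C8, whereas in the para product C1 and C8 stand opposite each other across the ring.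

The forecaster reasoned that the cyano group on C1 would pull density and leave the empty orbital largest on C7. It argued that the methyl group on C7 would work weakly in the same direction. The forecaster thought that the bromine on C8 would act as a lone-pair donor and enlarge the occupied-orbital coefficient at C2. The best electronic pairing should then be C2 with C7, the bond pattern of the para path. Against this, the methyl group on C7 should approach the end of the diene near the bromine on that path. The forecaster judged that bromine would be a weak director. The forecaster expected that the para path would have the lower barrier.

The level is ωB97M-V/def2-TZVP//B3LYP-D3(BJ)/def2-SVP in the gas phase, the energies are given in electronic energy and a barrier is counted from the separated molecules, unless something else is named. Concerning the two barriers, the blind forecast that the para path would have the lower barrier does not hold: the barrier in electronic energy above the separated molecules at ωB97M-V/def2-TZVP//B3LYP-D3(BJ)/def2-SVP in the gas phase on the meta path, 23.3 kcal/mol, and that on the para path, 22.7 kcal/mol, are about the same.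

Each transition state holds the reacting atoms in a ring of six atoms. The meta structure has C3-C7 at 2.22 Å and C2-C1 at 2.39 Å at the meta transition state. By bond order is meant the Wiberg bond order in the IAO basis, at B3LYP-D3(BJ)/def2-SVP. On this measure, C3-C7 stands at 31% of its change in bond order at the meta transition state, and C2-C1 stands at 24% of its change in bond order. The para structure has C3-C1 at 2.46 Å and C2-C7 at 2.17 Å at the para transition state. In the same terms, C3-C1 stands at 22% of its change in bond order, and C2-C7 stands at 35% of its change in bond order.

For the gap between the paths, the barrier in electronic energy above the separated molecules at ωB97M-V/def2-TZVP//B3LYP-D3(BJ)/def2-SVP in the gas phase of the para path and that of the meta path lie 0.6 kcal/mol apart, which counts as about the same. The para path and the meta path lie too close to name a winner. As for the position of the saddle points along the path, the transition state is early in both paths.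

Within each path the two forming bonds can be set side by side, with C7 as the methyl-bearing carbon and C1 as the cyano-bearing one. In the meta structure, C2-C1 at the meta transition state, 2.39 Å, is longer than C3-C7, 2.22 Å. On the para side, C2-C7 at the para transition state, 2.17 Å, is shorter than C3-C1, 2.46 Å.

Each product keeps the bromine on one ring double bond and the cyano group on the other. For the overall change from the two molecules to each ring, the reaction energy in electronic energy between the separate, relaxed molecules of the two sides at ωB97M-V/def2-TZVP//B3LYP-D3(BJ)/def2-SVP in the gas phase on the meta path, -65.1 kcal/mol, and that on the para path, -65.4 kcal/mol, are about the same.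

The level used for the geometries supplies a second pair of barriers. The meta path has a barrier of 18.2 kcal/mol in electronic energy above the separated molecules at B3LYP-D3(BJ)/def2-SVP in the gas phase on the meta path. The para path has a barrier of 17.2 kcal/mol in electronic energy above the separated molecules at B3LYP-D3(BJ)/def2-SVP in the gas phase on the para path.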